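Let us begin with what you can read off the drawing. Take the left-hand structure, `F[B:5](F)[CH2:4]/[CH:6]=[CH:7]/C1CCCC1`. Boron B5 carries two fluorine atoms and one carbon, the methylene carbon C4. C4 is joined to C6, C6 is joined by a double bond to C7, and C7 carries a hydrogen and a cyclopentyl ring, a ring of five carbons. You can see that the boron sits at one end of a three-carbon chain and the ring sits at the other end.

Now take the right-hand structure, `F[B:5](F)[C@H:7](C1CCCC1)[CH:6]=[CH2:4]`. B5, with its two fluorine atoms, sits on C7 here, and C7 also carries the ring, a hydrogen and C6. C4 is now a terminal methylene group, joined to C6 by a double bond. The step drawn here, read from left to right, is a 1,3-borotropic shift of an allylboron compound.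

Compare the two drawings bond by bond and you have the changes to follow. B5-C7 forms. B5-C4 breaks. In the carbon chain, C4-C6 rises to a double bond and C6-C7 drops to a single bond. Notice too that C7 on the right bears four different groups: the boron, the ring, C6 and a hydrogen.

You need two conventions for the walk along the path. Unless the sentence names something else, read every energy as electronic energy at B3LYP-D3(BJ)/def2-SVP in the gas phase and every barrier as measured from the minimum at the reactant end of the path. Also, charges are IAO charges and bond orders are Wiberg bond orders in the IAO basis. The path runs in one stage.

Keep your eye on B5, C7 and C4. 2% of the way along the stretch of the path in which the bonds change, the electronic energy at B3LYP-D3(BJ)/def2-SVP in the gas phase lies 10.8 kcal/mol above the minimum at the reactant end of the path; B5-C7 measures 2.52 Å (bond order 0.10), B5-C4 measures 1.57 Å (0.94).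

Where does the transition state lie? The transition state lies at 59% of the stretch of the path in which the bonds change.

How high does it stand? The calculation finds a barrier of 31.5 kcal/mol at B3LYP-D3(BJ)/def2-SVP in the gas phase, in electronic energy, above the minimum at the reactant end of the path. Alongside that figure comes a barrier of 31.1 kcal/mol at ωB97M-V/def2-TZVP//B3LYP-D3(BJ)/def2-SVP in the gas phase, in electronic energy, above the minimum at the reactant end of the path.

And how far have the bonds at B5 changed at that point? At the transition state the two forming and breaking bonds stand, on average, at 52% of their change in bond order; under 40% counts as early and over 60% as late, so it is central; the per cent of the stretch measures something else, the place on the way.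

Now go back to B5-C7 and B5-C4 once more. 97% of the way along the stretch of the path in which the bonds change, the electronic energy at B3LYP-D3(BJ)/def2-SVP in the gas phase lies 14.4 kcal/mol above the minimum at the reactant end of the path; B5-C7 measures 1.57 Å (bond order 0.91), B5-C4 measures 2.46 Å (0.11). At 97% of that stretch the path is not yet at its end: the energy there lies 12.1 kcal/mol above the minimum at the product end of the path. The step as a whole carries a reaction energy of 2.3 kcal/mol at B3LYP-D3(BJ)/def2-SVP in the gas phase, in electronic energy, between the minima at the two ends of the path.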